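Take the step as drawn, `COC(OC)[S@@+:1]([CH2-:9])[C:7](C)(C)[CH3:8]>>COC(OC)[S:1][CH3:9].C[C:7](C)=[CH2:8]`, and start with what sits on and next to the reacting atoms. S1 bears a formal positive charge and three carbon neighbours: the dimethoxymethyl group, the methylene carbon C9 with its formal negative charge, and C7. That carbon C7 is the hub of a tert-butyl group, holding two methyl groups plus C8, itself a methyl carbon, and one of the hydrogens on C8 is H8.

Which bonds must change? Compare the two sides: H8-C9 forms, H8-C8 breaks and C7-S1 breaks. C8-C7 rises to a double bond. Sulfur keeps the dimethoxymethyl group and C9.

As drawn, from left to right, this step is an alpha',beta elimination of a free sulfonium ylide over five centres, the ylide carbon taking the beta hydrogen, giving an alkene and a sulfide.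

The saddle point and the minima on both sides were optimised at B3LYP-D3(BJ)/def2-SVP, and each further level you will meet here is a single point on those structures. That leaves two open questions. How high is the barrier on each level, and how far does the number differ from one level to the next?

Before any energy, one convention: unless the sentence names something else, read every energy as electronic energy at B3LYP-D3(BJ)/def2-SVP in the gas phase and every barrier as measured from the reactant at its lowest located minimum.

For this saddle point, your starting value is a barrier of 10.8 kcal/mol at B3LYP-D3(BJ)/def2-SVP in the gas phase, in electronic energy, above the reactant at its lowest located minimum. Beside it, the step as a whole comes out with a -32.8 kcal/mol reaction energy at B3LYP-D3(BJ)/def2-SVP in the gas phase, in electronic energy, between the separate, relaxed molecules of the two sides.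

Now swap the basis set and stay with the same functional: what does B3LYP-D3(BJ)/6-31G(d) give? The single point there has a barrier of 11.5 kcal/mol at B3LYP-D3(BJ)/6-31G(d)//B3LYP-D3(BJ)/def2-SVP in the gas phase, in electronic energy, above the reactant at its lowest located minimum. From B3LYP-D3(BJ)/def2-SVP to B3LYP-D3(BJ)/6-31G(d)//B3LYP-D3(BJ)/def2-SVP the barrier, counted from the reactant at its lowest located minimum, moves by 0.7 kcal/mol: the two values count as about the same; both barriers are in electronic energy in the gas phase. For the two sides of the reaction, you get a -34.9 kcal/mol reaction energy at B3LYP-D3(BJ)/6-31G(d)//B3LYP-D3(BJ)/def2-SVP in the gas phase, in electronic energy, between the separate, relaxed molecules of the two sides.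

Next, a new functional and a new basis set at once: what about PBE0-D3(BJ)/def2-TZVP? Here the saddle point stands at a barrier of 15.1 kcal/mol at PBE0-D3(BJ)/def2-TZVP//B3LYP-D3(BJ)/def2-SVP in the gas phase, in electronic energy, above the reactant at its lowest located minimum. From B3LYP-D3(BJ)/def2-SVP to PBE0-D3(BJ)/def2-TZVP//B3LYP-D3(BJ)/def2-SVP the barrier, counted from the reactant at its lowest located minimum, rises by 4.3 kcal/mol; both barriers are in electronic energy in the gas phase. The two sides of the reaction are separated by a -28.5 kcal/mol reaction energy at PBE0-D3(BJ)/def2-TZVP//B3LYP-D3(BJ)/def2-SVP in the gas phase, in electronic energy, between the separate, relaxed molecules of the two sides.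

One name remains, ωB97X-D/6-311+G(d,p). What does it say of the same structures? The calculation arrives at a barrier of 16.9 kcal/mol at ωB97X-D/6-311+G(d,p)//B3LYP-D3(BJ)/def2-SVP in the gas phase, in electronic energy, above the reactant at its lowest located minimum, and for the two sides you have a -35.5 kcal/mol reaction energy at ωB97X-D/6-311+G(d,p)//B3LYP-D3(BJ)/def2-SVP in the gas phase, in electronic energy, between the separate, relaxed molecules of the two sides. From B3LYP-D3(BJ)/def2-SVP to ωB97X-D/6-311+G(d,p)//B3LYP-D3(BJ)/def2-SVP the barrier, counted from the reactant at its lowest located minimum, rises by 6.1 kcal/mol; both barriers are in electronic energy in the gas phase.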